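`C[CH:3]=[C:8]=O.COC[CH:6]=[O:9]`

Two bonds have to be made: C3-C6 forms and C8-O9 forms. In the same step C3-C8 drops to a single bond and C6-O9 drops to a single bond. Those four bonds are the whole of the change: nothing leaves either molecule, and every atom of both starting materials is still there in the product.

The first molecule is methylketene, `C[CH:3]=[C:8]=O`. Read along its chain, there is a methyl group, then C3, which also carries one hydrogen, then C8, which ends in a terminal oxygen. C8 is double-bonded to C3 on one side and to that oxygen on the other, and it carries no hydrogen.

The second molecule is methoxyacetaldehyde, `COC[CH:6]=[O:9]`. Its aldehyde carbon is C6, with O9 double-bonded to it and one hydrogen on it. The other group on C6 is a methoxymethyl group: a methylene next to C6, then the ether oxygen, then a methyl group.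

The product, a cyclic ester, is `COC[C@H:6]1[C@@H:3](C)[C:8](=O)[O:9]1`. Its ring has four atoms. Going round it, the atoms are C3, C8, O9 and C6, and C6 is bonded back to C3. The terminal oxygen of methylketene stays on C8 as the carbonyl oxygen of the ester, outside the ring, and O9 is now the ring oxygen. The methyl group stays on C3, next to the carbonyl carbon C8, and C3 keeps its hydrogen. The methoxymethyl group stays on C6, next to O9, and C6 keeps its hydrogen too. The methyl and methoxymethyl groups therefore stand on neighbouring ring carbons. As drawn, C3 and C6 are both stereocentres, each with its configuration specified.

As drawn, this reaction is a [2+2] cycloaddition of a ketene with a carbonyl compound to a beta-lactone; a card of that class is counted over 30 such reactions that we have computed ourselves, each with a path that joins its two ends; all of them pair a monosubstituted ketene with an aliphatic aldehyde, and have 7 to 9 non-hydrogen atoms in all. At ωB97M-V/def2-TZVP//B3LYP-D3(BJ)/def2-SVP in the gas phase, all energies are electronic; a barrier counts from the separated molecules. The card's barriers have a median of 18.2 kcal/mol; eight of ten lie between 11.7 kcal/mol and 23.1 kcal/mol. How far such an estimate carries, the members show: left out in turn and given the median of the others, they are missed by 3.0 kcal/mol on the mean; for 50% of them the estimate lies within two kcal/mol. Made without this reaction, the estimate is 18.2 kcal/mol. The barrier from the calculation itself is 22.8 kcal/mol. Among the card's barriers this one lies inside the span that holds eight of ten. At 4.6 kcal/mol too low, the estimate's miss is larger than the card's mean error of 3.0 kcal/mol. At the saddle point, for C3-C6 the card's middle eight tenths run from 2.32 Å to 2.46 Å, the card's estimate is 2.40 Å, the calculated length 2.34 Å; for C8-O9 the card's middle eight tenths run from 1.59 Å to 1.80 Å, the card's estimate is 1.73 Å, the calculated length 1.78 Å. Judged by how far the bond changes have come, the transition state is early.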